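We put the reaction on the board as drawn: `C=[CH:5][N:6](C(O)[C:9](O)=[O:4])[NH2:3]>>[H]/[N:3]=[N:6]/C(O)[C:9](O)([OH:4])[CH:5]=C`. Of the vinyl carbon on nitrogen, the carbonyl oxygen of the acid group and the terminal amino nitrogen, whose charge changes most toward negative on the way to the transition state?

As drawn, we have a hydrazine whose inner nitrogen carries a vinyl group and a hydroxy-substituted carbon bearing a carboxylic acid group. Two bonds form, C9-C5 and O4-H3. Two bonds break, N6-C5 and N3-H3. The reacting atoms close a ring of six atoms at the transition state.

Reactant end of the path, transition state, product end: in that order, the named atoms' IAO charges, at B3LYP-D3(BJ)/def2-SVP, in e: C5 -0.05, -0.21, -0.18; N6 -0.09, -0.06, -0.09; N3 -0.45, -0.24, -0.27; H3 0.23, 0.27, 0.33; O4 -0.43, -0.59, -0.55; C9 0.49, 0.43, 0.39.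

C5 is the vinyl carbon attached to the inner nitrogen, O4 is the carbonyl oxygen of the acid group, and in the calculation the two largest shifts toward negative charge among the named atoms on the way to the transition state are C5's and O4's: 0.16 e and 0.16 e. N3 is the terminal amino nitrogen, the one holding H3, and for this atom we read that the largest shift toward positive charge among the named atoms on the way to the transition state is N3's: 0.21 e. Most of the shift in charge on the named atoms is done by the transition state.

Bond by bond, the Wiberg order (IAO basis, at B3LYP-D3(BJ)/def2-SVP) at the reactant end of the path, the transition state, the product end: C9-C5 0.00, 0.54, 0.97; O4-H3 0.00, 0.13, 0.77; N6-C5 1.14, 0.34, 0.00; N3-H3 0.91, 0.75, 0.10; N6-N3 1.03, 1.51, 1.97; C9-O4 1.82, 1.38, 0.99.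

N6-C5 ties the vinyl group to the inner nitrogen, O4-H3 joins the amino hydrogen to the carbonyl oxygen, and the computed orders show that at the transition state N6-C5, which breaks, has gone through 70% of its change in bond order, the most among the bonds that form or break, and O4-H3, which forms, through 17%, the least. Added up over the changing bonds that end at one atom, the Wiberg orders at the reactant end of the path, at the transition state and at the product end come to: C5 (C9-C5 and N6-C5): 1.14, 0.88, 0.97, at the transition state neither lowest nor highest by as much as 0.10; O4 (O4-H3 and C9-O4): 1.82, 1.51, 1.76, lowest at the transition state; N3 (N3-H3 and N6-N3): 1.94, 2.26, 2.07, highest at the transition state.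

For the passage of the vinyl group from N6 to the acid carbon C9, the calculation gives a barrier in electronic energy above the minimum at the reactant end of the path at ωB97M-V/def2-TZVP//B3LYP-D3(BJ)/def2-SVP in the gas phase that comes to 81.3 kcal/mol.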